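`CC(C)[CH2:1][C:4](=O)[N:2]=[N+:5]=[N-:9]`

Notes for later, straight from the drawing: methylene carbon C1 carries an isopropyl group and is bonded to carbonyl carbon C4, and C4 also holds the azide chain N2, N5, N9. The step as drawn: `CC(C)[CH2:1][C:4](=O)[N:2]=[N+:5]=[N-:9]>>CC(C)[CH2:1][N:2]=[C:4]=O.[N:5]#[N:9]`. As drawn, from left to right, this step is a Curtius rearrangement.

The reactant side is one molecule, the acyl azide `CC(C)[CH2:1][C:4](=O)[N:2]=[N+:5]=[N-:9]`, with a formal plus charge on N5 and a formal minus charge on N9. The product side is two molecules: the isocyanate `CC(C)[CH2:1][N:2]=[C:4]=O` and dinitrogen `[N:5]#[N:9]`. C1 passes from C4 to N2: C1-N2 is the new bond and C1-C4 breaks. N2-N5 breaks as well, and N5 and N9 leave as dinitrogen, where N5-N9 is drawn triple; in the azide it is drawn double. C4-N2 is drawn single in the azide and double in the isocyanate, with N2 now bonded to C1 and C4.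

All energies are electronic energies in the gas phase; one set of geometries, optimised at B3LYP-D3(BJ)/def2-SVP, serves both levels; a reaction energy is the difference between the separate, relaxed molecules of the two sides. For this step the calculation gives a reaction energy of -46.2 kcal/mol at B3LYP/def2-SVP and of -43.6 kcal/mol at B3LYP-D3(BJ)/def2-SVP, a shift of +2.6 kcal/mol. In this class, with 224 steps counted, the shift has its median at +3.2 kcal/mol; +2.4 kcal/mol to +3.8 kcal/mol holds eight of ten; this step, one of those counted, lies inside that span. On a further step of the class, add 3.2 kcal/mol to its reaction energy at B3LYP/def2-SVP to estimate the one at B3LYP-D3(BJ)/def2-SVP; the margin is 0.8 kcal/mol (how far the span above reaches from its median); it is the shift's spread that the margin measures: how near either level comes to the true value is another matter. On this step: -46.2 kcal/mol plus 3.2 kcal/mol gives -43.0 kcal/mol; the value computed at B3LYP-D3(BJ)/def2-SVP is -43.6 kcal/mol; 0.6 kcal/mol apart, inside the margin. This step's reaction energy is better taken from ωB97M-V/def2-TZVP, which on the same geometries gives -52.3 kcal/mol.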